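Bonds to break and to make: read off `[H]/N=[C:5]1\[C:4](=C)[C:6](=O)[NH:2]1>>C=[C:4]=[C:6]=O.N=[C:5]=[NH:2]`, C5-C4 and N2-C6 have to break, and C6-C4 and N2-C5 each have to rise to a double bond. What is called its class here: steps of two public data sets, computed anew, whose bonds form, break and change in order between the same elements and in the same pattern as this one's.

One molecule goes in and two come out. The reactant, `[H]/N=[C:5]1/[NH:2][C:6](=O)[C:4]1=C`, is a four-membered ring drawn with N2, C5, C4 and C6 as its members. N2 is the ring nitrogen and carries one hydrogen. C6 is a carbonyl carbon with its oxygen outside the ring, and N2-C6 is the ring's amide bond. C4 bears an exocyclic methylene group, joined by a double bond. C5 bears an exocyclic imine nitrogen, also joined by a double bond, and that nitrogen carries one hydrogen. Neither C4 nor C5 has a hydrogen of its own, and the ring carries no further substituent. Every atom is drawn neutral, with no formal charge anywhere.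

C5-C4 and N2-C6 share no atom: they are opposite sides of the ring. With both cut, the ring comes apart into two fragments: C4 and C6 with their outer atoms on one side, N2 and C5 with theirs on the other. N2, C5, C4 and C6 are the reacting atoms, and at the saddle point they form a ring of four atoms. No hydrogen changes its atom in this step.

The new double bond C6-C4 sits in `C=[C:4]=[C:6]=O`, a ketene chain: C4 now bears its methylene group and C6, and C6 bears C4 and the oxygen. The new double bond N2-C5 sits in `N=[C:5]=[NH:2]`, a carbodiimide: C5 now bears two nitrogens, each joined by a double bond, and N2 keeps its hydrogen.

On geometries from B3LYP-D3(BJ)/def2-SVP throughout: electronic energies in the gas phase, with barriers from the minimum at the reactant end of the path. 71.0 kcal/mol at M06-2X/def2-TZVP, 72.3 kcal/mol at ωB97M-V/def2-TZVP: this step's barrier moves by +1.3 kcal/mol between the two. In its class, 85 steps computed alike, the same change comes to +0.6 kcal/mol in the median and to between -0.3 kcal/mol and +1.7 kcal/mol in eight of ten: this step lies inside that span. For a next step of this class computed alike: add the class's median to the barrier at M06-2X/def2-TZVP and allow for 1.1 kcal/mol: in eight of ten or more of these steps the sum lay that near the barrier at ωB97M-V/def2-TZVP. This step's own sum, 71.6 kcal/mol, misses its barrier at ωB97M-V/def2-TZVP by 0.7 kcal/mol: within the allowance; without the median added the miss is 1.3 kcal/mol; this step is itself among the 85 steps counted.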